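Take one starting structure, `O=[N+]([O-])c1ccc(/[CH:3]=[CH:6]/[O:9][CH2:7][CH:8]=[CH2:1])cc1`, and two paths out of it, a chair path and a boat path. You can read the whole change on the chair path as drawn: `O=[N+]([O-])c1ccc(/[CH:3]=[CH:6]/[O:9][CH2:7][CH:8]=[CH2:1])cc1>>O=[N+]([O-])c1ccc([C@H:3]([CH2:1][CH:8]=[CH2:7])[CH:6]=[O:9])cc1`. The boat path leaves from that same structure and arrives at `[CH2:7]=[CH:8][CH2:1][C@@H:3]([CH:6]=[O:9])c1ccc([N+](=O)[O-])cc1`, while the chair path arrives at `[CH2:7]=[CH:8][CH2:1][C@H:3]([CH:6]=[O:9])c1ccc([N+](=O)[O-])cc1`. Compare those two product strings and you find one difference, the configuration at C3. The two are mirror images, and the hand drawn is arbitrary: the starting structure is achiral, so each path gives both enantiomers.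

Which bonds change on each path? The same ones, and you can find them with a finger on the labels. C3 carries the aryl ring and is joined to C6, C6 to O9, O9 to C7, C7 to C8, and C8 to C1. Walk that chain and you count six atoms, with C3 and C1 at its two ends. C3-C1 forms, and O9-C7 breaks in the same step. The double bonds move as well: C3-C6 drops to a single bond, C6-O9 rises to a double bond, C8-C1 drops to a single bond and C7-C8 rises to a double bond. C3 ends up bearing the aryl ring, the new allyl chain and the aldehyde group.

What then tells the paths apart? The shape of the reacting atoms at the saddle point: on one path the six atoms lie roughly as in the chair form of cyclohexane, on the other roughly as in its boat form. That leaves you with open questions. How far has each bond come at each saddle point? How high is each barrier? What distinguishes the two transition states?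

Begin with the chair path. The optimised structure has lengths of 2.39 Å for C3-C1 and 1.97 Å for O9-C7 at the chair transition state. Those are distances; for progress you need bond orders, and the bond orders are of Wiberg's kind, in the IAO basis, at B3LYP-D3(BJ)/def2-SVP. On average the two forming and breaking bonds stand at 43% of their change in bond order at the chair transition state. Which of the two bonds has come further? At the chair transition state, O9-C7 is further along than C3-C1.

Now walk the boat path the same way. Its saddle point shows lengths of 2.46 Å for C3-C1 and 2.03 Å for O9-C7 at the boat transition state. On average the two forming and breaking bonds stand at 44% of their change in bond order. Same question for the pair: which one has come further? O9-C7 is further along than C3-C1 at the boat transition state.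

You have the geometries, and now you want energies. Unless something else is named, an energy here is an electronic energy at ωB97M-V/def2-TZVP on geometries from B3LYP-D3(BJ)/def2-SVP in the gas phase and a barrier is counted from the reactant at its lowest located minimum. How high is each barrier? Going from the chair path to the boat path raises the barrier in electronic energy above the reactant at its lowest located minimum at ωB97M-V/def2-TZVP//B3LYP-D3(BJ)/def2-SVP in the gas phase by 4.0 kcal/mol, from 32.1 kcal/mol to 36.1 kcal/mol. What does that mean for the two paths? The chair path is favoured over the boat path, of the paths computed. Read with the method of the geometries, the barrier in electronic energy above the reactant at its lowest located minimum at B3LYP-D3(BJ)/def2-SVP in the gas phase on the chair path, 26.8 kcal/mol, is lower than that on the boat path, 30.0 kcal/mol.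

What about the products? The reaction energy in electronic energy between the reactant and the product, each at its lowest located minimum at ωB97M-V/def2-TZVP//B3LYP-D3(BJ)/def2-SVP in the gas phase on the chair path, -14.9 kcal/mol, and that on the boat path, -15.2 kcal/mol, are about the same. Enantiomers have the same energy, so the small gap can only come from the conformers computed. And where does each saddle point stand between reactant and product? The transition state is central in both paths.

That brings you to the third question, with the two transition states side by side. Take the synchronicity: the synchronicity at the boat transition state, 0.57, is smaller than that at the chair transition state, 0.64. How far have the two bonds come on average? The mean share of their change in bond order that the two forming and breaking bonds have made at the chair transition state, 43%, and that at the boat transition state, 44%, are about the same. Now look at each bond in turn. For the bond that breaks, O9-C7 at the chair transition state, 1.97 Å, is shorter than that bond at the boat transition state, 2.03 Å. For the bond that forms, C3-C1 at the boat transition state, 2.46 Å, is longer than that bond at the chair transition state, 2.39 Å. Does the C3-C1 distance at the transition state go along with the barrier in this pair? In this pair the lower barrier in electronic energy above the reactant at its lowest located minimum at ωB97M-V/def2-TZVP//B3LYP-D3(BJ)/def2-SVP in the gas phase goes with the shorter C3-C1 distance at the transition state.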